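Which bonds must be made and broken in `O=[C:7]=[CH:9]F.O=[C:6]=[CH:8]C(F)(F)F>>O=[C:7]1[C@@H:9](F)[C:6](=O)[C@@H:8]1C(F)(F)F`, and how high is the barrier of this step?

C9-C6 and C7-C8 are the two new bonds that have to form. C9-C7 drops to a single bond, and C8-C6 drops to a single bond. No bond breaks outright, so every atom keeps the neighbours it has in the reactants and acquires new ones.

Take the partners one at a time. In `O=[C:7]=[CH:9]F`, a ketene, C7 carries the oxygen through a double bond and is doubly bonded to C9, and C9 carries one fluorine and one hydrogen. In `O=[C:6]=[CH:8]C(F)(F)F`, also a ketene, C6 carries the oxygen through a double bond and is doubly bonded to C8, and C8 carries one hydrogen and the trifluoromethyl group. C7 and C6 each stand between two double bonds, whereas C9 and C8 each have one. No atom bears a formal charge in either reactant.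

Now join them as the labels demand. C9 bonds to C6, and C8 bonds to C7, so each new bond links the oxygen-bearing carbon of one partner to the substituted end of the other. The product `O=[C:6]1[C@H:9](F)[C:7](=O)[C@H:8]1C(F)(F)F` is a four-membered ring of carbon atoms with two ketone groups. Going round it, one meets C7, C9, C6 and C8, then C7 again, so the two ketone carbons stand opposite each other. C9 now bears fluorine, hydrogen and two ring carbons. C8 bears hydrogen, the trifluoromethyl group and two ring carbons, and both are stereocentres as drawn. No atom bears a formal charge here either.

That leaves the height of the barrier between the two partners and this ring.

No structure was relaxed in a solvent: each number there rests on single points at the gas-phase geometries and is set against the gas phase; energies are electronic, at B3LYP-D3(BJ)/def2-SVP, the barrier counted from the complex of the two partners; 0.5 kcal/mol or less counts as about the same.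

For this step the calculation finds a barrier of 18.0 kcal/mol in the gas phase.

In acetonitrile the conductor-like model lowers the barrier by 8.4 kcal/mol and SMD lowers it by 8.7 kcal/mol.

In toluene the conductor-like model lowers the barrier by 4.4 kcal/mol and SMD lowers it by 4.0 kcal/mol.

Of the two solvents in the conductor-like model, acetonitrile gives the lower barrier, by 4.0 kcal/mol.

Charges are IAO charges.

The labelled atoms are the four carbons C7, C9, C6 and C8 of the two reactants, and at them C9-C6 and C7-C8 form and C9-C7 and C8-C6 drop to single bonds.

Signs aside, the labelled atoms bear about as much charge at the transition state as at the reactant end of the path.

Of every 100 steps computed alike whose labelled atoms bear about as much charge, signs aside, at the transition state, acetonitrile in the conductor-like model lowers the barrier in 51, leaves it about the same in 33 and raises it in 16: this step is one of the 51 with the lower barrier; in SMD acetonitrile lowers this step's barrier.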